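In `F[B-:1](F)([CH2:7][CH:3]=[CH2:6])[N+:9](Cc1cccc(Cl)c1)=[CH2:8]>>F[B:1](F)[N:9](Cc1cccc(Cl)c1)[CH2:8][CH2:6][CH:3]=[CH2:7]`, the bond to be made is C6-C8 and the bond to be broken is C7-B1. As drawn, from left to right, this step is a transfer of the allyl group from boron to the imine carbon within the adduct of an allylborane with an imine, over a ring of six, giving an aminoborane. Reactant and product are isomers, each a single molecule. In the reactant, B1 carries two fluorine atoms, the methylene carbon C7 and the nitrogen N9, and it has a formal negative charge. N9 has a formal positive charge; besides B1, it holds C8 by a double bond and also holds the methylene carbon of a benzyl group, whose ring bears a chlorine atom meta to that methylene. C8 is a methylene end with two hydrogens. The allyl chain runs from C7 through C3, which bears one hydrogen, to C6, a methylene end joined to C3 by a double bond. C6-C8 is a new bond between the two methylene ends, and it gives a chain of four carbons: C8, C6, C3 and C7. C7-B1 is lost, C3-C7 rises to a double bond and C6-C3 drops to a single bond. C7 is now a methylene end of the chain. N9-C8 drops to a single bond. In the aminoborane, B1 has three bonds, to the two fluorine atoms and to N9, and N9 has three, to B1, C8 and the benzyl methylene. Neither atom bears a formal charge there. Nothing was optimised in a solvent model: the gas-phase geometries are kept, and the energy in such a model is computed on them as they are; a barrier is counted from the reactant at its lowest located minimum; one level serves throughout, B3LYP-D3(BJ)/def2-SVP, and the energies are electronic. The transition state computed for this step is a boat. This step has a barrier of 11.1 kcal/mol in the gas phase and one of 12.4 kcal/mol in a conductor-like polarizable continuum model of toluene, and the shift is +1.3 kcal/mol. Taking the 192 counted steps of the class together, the same change of medium shifts the barrier by +1.1 kcal/mol in the median, and by +0.6 kcal/mol to +1.8 kcal/mol in eight of ten; this step belongs to those counted and lies within that span. When a further step of the class is taken up, add 1.1 kcal/mol to its barrier in the gas phase to estimate the one in the conductor-like model of toluene, plus or minus 0.7 kcal/mol (so far does the span reach from its median); no error of a continuum model is in that margin, only the spread of the shift; at 0.7 kcal/mol the margin is over half of the median's 1.1 kcal/mol: the rule says which way the barrier shifts rather than how far. This step's barrier by the rule is 11.1 kcal/mol plus 1.1 kcal/mol, which is 12.2 kcal/mol; the calculation in the conductor-like model of toluene gives 12.4 kcal/mol, and that leaves 0.2 kcal/mol, inside the margin; with nothing added the gap would be 1.3 kcal/mol.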